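Starting from `C1CC1[C:1]([CH:6]=[CH2:3])=[CH2:5].N#C[C:9]#[C:8]C#N>>N#C[C:9]1=[C:8](C#N)[CH2:5][C:1](C2CC2)=[CH:6][CH2:3]1`, the bonds to make are C3-C9 and C5-C8, and the bonds to break are pi bonds in three places.

As drawn, from left to right, this step is a Diels-Alder reaction with an alkyne as the dienophile.

Two molecules stand on the left. The diene `[CH2:3]=[CH:6][C:1](=[CH2:5])C1CC1` has a chain of four carbons that runs C5, C1, C6, C3, with methylene ends at C5 and C3. The cyclopropyl group sits on the inner carbon C1, and the other inner carbon, C6, carries one hydrogen. The alkyne `N#C[C:9]#[C:8]C#N`, dicyanoacetylene, has C9 and C8 joined by the triple bond, with a cyano group on each of these two carbons.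

One molecule stands on the right: `N#C[C:9]1=[C:8](C#N)[CH2:5][C:1](C2CC2)=[CH:6][CH2:3]1`, a six-membered carbon ring that runs C1, C6, C3, C9, C8, C5 and closes back to C1. The new bond C3-C9 ties one methylene end of the diene to one alkyne carbon, and the new bond C5-C8 ties the other methylene end to the other alkyne carbon. C1-C5 and C3-C6, double in the diene, each drops to a single bond. C6-C1, single in the diene, rises to a double bond. C9-C8, triple in the alkyne, is a double bond in the ring, and both ring carbons of that bond bear their cyano groups.

Energies, geometries and harmonic frequencies alike come from B3LYP-D3(BJ)/def2-SVP, gas phase; the class is one in which two molecules become one; both reaction energies are differences between the separate, relaxed molecules of the two sides, product side less reactant side.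

For this step the calculation gives a reaction energy of -68.9 kcal/mol in electronic energy and of -64.7 kcal/mol with zero-point energy: its correction is +4.2 kcal/mol.

The correction is a change in zero-point energy, the energy that every vibration keeps even at absolute zero: two molecules end as one, so free motion has turned into further vibrations, and the product side holds more zero-point energy.

Whatever the class, over 22,029 computed steps in which two molecules become one, the largest with 28 non-hydrogen atoms, the correction has a median of +4.5 kcal/mol, and four in five lie between +3.4 kcal/mol and +5.6 kcal/mol; without a class to go by, the estimate is the electronic reaction energy plus 4.5 kcal/mol, give or take 1.1 kcal/mol. That margin comes from the classes counted, most of them cycloadditions, and holds less often outside them.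

Counting this class alone, 121 steps give a median correction of +4.5 kcal/mol, four in five between +3.7 kcal/mol and +5.2 kcal/mol; this step lies inside that range.

To estimate the reaction energy with zero-point energy of a further step of this class, add 4.5 kcal/mol to its electronic reaction energy and allow 0.8 kcal/mol (how far that range reaches from its median); a margin here is on the correction alone, not on the reaction energy's own accuracy.

For this step the count of molecules alone leads to -64.4 kcal/mol, the calculation to -64.7 kcal/mol: a gap of 0.3 kcal/mol, inside the count's margin of 1.1 kcal/mol.

By the class's median, -68.9 kcal/mol plus 4.5 kcal/mol, the estimate for this step is -64.4 kcal/mol: a gap of 0.3 kcal/mol to the computed -64.7 kcal/mol, inside the class's margin of 0.8 kcal/mol; the two estimates are equally close.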